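At the reactant end of the path no bond has started to change, and the molecule is the bridged bicycle `COC(=O)[C@]1(OC(C)=O)C[C@@H:7]2[N:4]=[N:2][C@H:6]1[CH:3]=[N:9]2`. Read through to the products, the whole step is `COC(=O)[C@]1(OC(C)=O)C[C@@H:7]2[N:4]=[N:2][C@H:6]1[CH:3]=[N:9]2>>COC(=O)[C@]1(OC(C)=O)C[CH:7]=[N:9][CH:3]=[CH:6]1.[N:2]#[N:4]`. The step drawn here, read from left to right, is a retro-Diels-Alder loss of dinitrogen from the bicyclic adduct of an azine and an alkene.

I go through a drawing like this one atom by atom, the way I would with any compound on my bench. C6 and C7 are the bridgeheads, and each carries one hydrogen. Three bridges of two atoms run between them. One bridge is the nitrogen pair: N2 sits on C6, N4 sits on C7, and a double bond joins N2 to N4. Another bridge is C3 and N9: C3 sits on C6, N9 sits on C7, and a carbon-nitrogen double bond joins them. C3 carries one hydrogen, and N9 carries none. The third bridge is all carbon: a quaternary carbon sits on C6 and a methylene group sits on C7.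

That quaternary carbon bears a methyl ester group and an acetoxy group, the only substituents in the molecule. C6 therefore has the carbon with the ester and acetoxy groups right next to it, while C7 has the plain methylene group next to it. Neither bridgehead carries anything of its own beyond its hydrogen.

Now the bonds. C6-N2 breaks and N4-C7 breaks, and those are the two bonds that go. The nitrogen pair leaves as `[N:2]#[N:4]`, and N2-N4 rises to a triple bond. No bond forms between atoms that were apart in the reactant. What remains is a reshuffle along the chain C6, C3, N9, C7, where the sequence single, double, single becomes double, single, double. C6-C3 rises to a double bond. N9-C3 drops to a single bond. C7-N9 rises to a double bond.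

With the nitrogen bridge gone, the bicycle opens to one six-membered ring with one nitrogen atom in it, `COC(=O)[C@@]1(OC(C)=O)[CH:6]=[CH:3][N:9]=[CH:7]C1`. The ester and acetoxy groups stay where they were on the quaternary carbon, which now sits next to the alkene carbon C6. The methylene group stands between that quaternary carbon and C7.

How far along the path do C6-N2 and N4-C7 stand at the saddle point?

Counted from the minimum at the reactant end of the path, the energies are electronic, at B3LYP-D3(BJ)/def2-SVP in the gas phase; how far a bond has come is measured by the share made of its change in Wiberg bond order from end to end of the path. 7.7 kcal/mol is the barrier, -34.9 kcal/mol the reaction energy. At the saddle point C6-N2 measures 1.88 Å (bond order 0.55) and N4-C7 measures 1.78 Å (bond order 0.60). On the mean the two breaking bonds have come 39% of their way at the saddle point; the 376 steps of its class computed alike show a median of 39%, eight of ten between 36% and 42%: this step lies inside that span. Halved at the median of their reaction energies, -35.3 kcal/mol, these steps show a median of 38% at the saddle points of the more downhill half and of 39% in the other half: within a point of each other: in this class the two halves do not part; this step is of the less downhill half. Beside two other classes computed alike, from the most downhill on, each with its median reaction energy and the median of how far the bonds have come at its saddle points: this step's own class, 376 steps: -35.3 kcal/mol, 39%; 507 steps of the kind a 1,3-dipolar cycloaddition of an azide to an alkene: -20.3 kcal/mol, 35%; 224 steps of the kind a retro-Diels-Alder loss of an alkyne from a 7-oxanorbornadiene to a furan: +11.2 kcal/mol, 60%. Eight of ten or more of the steps of this step's class keep within 3 points of its median; allow for as much on a next step of the class.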